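Two reactions are compared here, and the first is drawn in full: `c1coc(/[CH:4]=[CH:5]/[CH:3]=[CH2:1])c1.CCC[CH:9]=[O:2]>>CCC[C@@H:9]1[CH2:1][CH:3]=[CH:5][C@@H:4](c2ccco2)[O:2]1`. The chain C1, C3, C5, C4 carries a 2-furyl group on C4, and C1 at the opposite end bears only hydrogens. The aldehyde `CCC[CH:9]=[O:2]` brings the two atoms C9 and O2. C1-C9 and C4-O2 form, and the product `CCC[C@@H:9]1[CH2:1][CH:3]=[CH:5][C@@H:4](c2ccco2)[O:2]1` holds a ring of six atoms. The second member starts from `[CH2:1]=[CH:3]/[CH:5]=[CH:4]/C(C)=O`, with an acetyl group in place of the 2-furyl group and the same aldehyde as partner. The one change therefore stands directly on C4, an atom that gains a bond.

From these structures the forecaster reasoned that the chain would act as the donor and the aldehyde as the acceptor. It reasoned that added electron density at C4 should lower the barrier. The forecaster expected the 2-furyl group to feed density into C4. It expected the acetyl group to draw density away from the same atom. The 2-furyl member would then have the lower barrier, the forecaster concluded. It also guessed a size for the gap between the two barriers.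

Unless something else is named, an energy here is an electronic energy at ωB97M-V/def2-TZVP on geometries from B3LYP-D3(BJ)/def2-SVP in the gas phase and a barrier is counted from the separated molecules. The members are compared by their exo transition states, and the endo ones are left out. The blind forecast that the 2-furyl member would have the lower barrier holds: the barrier in electronic energy above the separated molecules at ωB97M-V/def2-TZVP//B3LYP-D3(BJ)/def2-SVP in the gas phase for the acetyl member, 28.1 kcal/mol, is higher than that for the 2-furyl member, 26.5 kcal/mol. For the gap, the blind forecast of 5.0 kcal/mol for the gap by which the 2-furyl member would lie below the other, both barriers taken in electronic energy above the separated molecules at ωB97M-V/def2-TZVP//B3LYP-D3(BJ)/def2-SVP in the gas phase, came out 3.4 kcal/mol too large. Set member against member, the barrier in electronic energy above the separated molecules at ωB97M-V/def2-TZVP//B3LYP-D3(BJ)/def2-SVP in the gas phase of the acetyl member lies 1.6 kcal/mol above that of the 2-furyl member.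

The transition states come next. Charges are IAO charges and bond orders are Wiberg bond orders in the IAO basis, at B3LYP-D3(BJ)/def2-SVP. The varied group stands on C4, and the bond to ask about is C4-O2. Setting the two forming bonds side by side, C1-C9 is further along than C4-O2 at the transition state of the 2-furyl member, and C1-C9 is further along than C4-O2 at the transition state of the acetyl member. At the carbon end of C4-O2, the 2-furyl member shows -0.03 e on C4 at the transition state of the 2-furyl member, and the acetyl member shows -0.05 e on C4 at the transition state of the acetyl member. At the oxygen end, the charge on O2 at the transition state of the acetyl member, -0.47 e, is more positive than that at the transition state of the 2-furyl member, -0.50 e. For the evenness of the two bond changes, the synchronicity at the transition state of the 2-furyl member, 0.65, is smaller than that at the transition state of the acetyl member, 0.79. Along the path, the transition state is central in both members. At the other pair of reacting atoms and in overall progress, the two members are about the same in the mean share of their change in bond order that the two forming bonds have made, the charge on C1 and the charge on C9, all at the transition state. Where the step ends, the reaction energy in electronic energy between the separate, relaxed molecules of the two sides at ωB97M-V/def2-TZVP//B3LYP-D3(BJ)/def2-SVP in the gas phase for the 2-furyl member, -24.1 kcal/mol, and that for the acetyl member, -24.3 kcal/mol, are about the same. A second pair of barriers stands beside the first: the barrier in electronic energy above the separated molecules at B3LYP-D3(BJ)/def2-SVP in the gas phase for the 2-furyl member, 21.4 kcal/mol, is lower than that for the acetyl member, 22.9 kcal/mol.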